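`N#CC[N:1]=[N+:9]=[N-:7].CCO[C:6](C)=[CH2:8]`

Student: How high is the barrier when these two molecules close a ring, and what does the transition state look like?

The forecaster thought of a cycloaddition on seeing the structures. It reasoned that the ethoxy oxygen should push electron density onto the terminal methylene carbon C8. The forecaster judged the terminal nitrogen N7 to be the electrophilic end of the azide. It expected C8 to attack N7, so that N7-C8 would be the more advanced of the new bonds at the saddle point. The forecaster argued that N1 and C6 would be the less complementary pair, and it thought that the methyl and ethoxy groups on C6 would resist the approach of N1. N1-C6 should therefore stay long, in the forecaster's view. For the barrier, the forecaster reasoned that both substituent patterns should help the electronic side, but it expected a cost in entropy for ordering two partners even from their complex. On position, the forecaster thought that a strongly exergonic reaction should lean toward the reactants, yet it concluded that the partly formed bonds would make the transition state central.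

Now let us name things and read the drawing. In the pieces that follow, partner A is `N#CC[N:1]=[N+:9]=[N-:7]`, which bears N1, N7 and N9, and partner B is `[CH2:8]=[C:6](C)OCC`, which bears C6 and C8. The whole change is `N#CC[N:1]=[N+:9]=[N-:7].CCO[C:6](C)=[CH2:8]>>CCO[C@@:6]1(C)[N:1](CC#N)[N:9]=[N:7][CH2:8]1`. Two bonds form, N1-C6 and N7-C8, and the product `CCO[C@:6]1(C)[CH2:8][N:7]=[N:9][N:1]1CC#N` holds a ring of five atoms made of three nitrogens and two carbons. C6 carries the ethoxy and the methyl group, and N1 carries the cyanomethyl group.

Start with geometry. The optimised saddle point has N7-C8 measuring 2.03 Å at the transition state. The forecast of 2.12 Å for N7-C8 is 0.09 Å longer than the calculated value and counts as a hit. The other contact appears as N1-C6 measuring 2.37 Å. On this distance, the forecast of 2.50 Å for N1-C6 is 0.13 Å longer than the calculated value and counts as a hit. For reference, the finished ring shows N1-C6 measuring 1.47 Å at the product end of the path and N7-C8 measuring 1.47 Å.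

Lengths alone do not tell how far bonding has come, and for that we need a convention: the bond orders are of Wiberg's kind, in the IAO basis and the charges are IAO charges, at B3LYP-D3(BJ)/def2-SVP. With it, N7-C8 has made 44% of its change in bond order at the transition state, and N1-C6 has made 20% of its change in bond order. Across the pair, the two forming bonds have made 32% of their change in bond order on average. That brings us to the question of where the saddle point lies on the path. The blind forecast that the transition state would be central does not hold: the transition state is early.

Charge also moves between the molecules: partner A has taken up 0.25 e of charge at the transition state.

Finally the height you asked about. A word on bookkeeping: energies are given in free energy (low modes after Grimme, 1 M) at ωB97M-V/def2-TZVP//B3LYP-D3(BJ)/def2-SVP in the gas phase, unless something else is named, and a barrier is counted from the complex of the two partners. The ring closure ends with a reaction energy of -21.3 kcal/mol in free energy (low modes after Grimme, 1 M) between the minima at the two ends of the path at ωB97M-V/def2-TZVP//B3LYP-D3(BJ)/def2-SVP in the gas phase. The climb to the saddle point comes out in the calculation as a 25.2 kcal/mol barrier in free energy (low modes after Grimme, 1 M) above the complex of the two partners at ωB97M-V/def2-TZVP//B3LYP-D3(BJ)/def2-SVP in the gas phase. As to that height, the blind forecast of 26.0 kcal/mol for the barrier in free energy (low modes after Grimme, 1 M) above the complex of the two partners at ωB97M-V/def2-TZVP//B3LYP-D3(BJ)/def2-SVP in the gas phase lies 0.8 kcal/mol over the calculated value and counts as a hit.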